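Look at which groups sit on or next to the reacting atoms in `CC(=O)OC[C:2](=[C:10]=[O:9])[C:6](C)=[O:1].[CH2:7]=[O:4]>>CC(=O)OC[C:2]1=[C:6](C)[O:1][CH2:7][O:4][C:10]1=[O:9]`. As drawn, from left to right, this step is a [4+2] cycloaddition of an alpha-oxoketene with a carbonyl compound to a 1,3-dioxin-4-one.

In the ketene partner, C2 carries three things: a double bond to C10, a single bond to C6, and a methylene group that leads through an oxygen to an acetyl group, which makes an acetoxymethyl substituent. C10 is the ketene carbon. It has a double bond to C2 and a double bond to O9, and no other substituent. C6 is the carbon of a ketone: it bears a methyl group, a double bond to O1, and its single bond to C2. The atoms O1, C6, C2 and C10 therefore form a run of four, with double bonds at O1-C6 and C2-C10 and a single bond, C6-C2, between them. The ester group on the side chain stays as drawn on both sides of the arrow, and so does the methyl group on C6.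

The other molecule is formaldehyde: C7 bears two hydrogens and a double bond to O4, and nothing else.

The two ends of the run of four meet the two atoms of formaldehyde. Ketone oxygen O1 pairs with the carbon C7, in a new bond O1-C7. Ketene carbon C10 pairs with the oxygen O4, in a new bond C10-O4. C7-O4 drops to a single bond. O1-C6 drops to a single bond, C2-C10 drops to a single bond, and C6-C2 rises to a double bond. As drawn, no bond breaks.

What is new in the product is a six-membered ring with two oxygens, O1 and O4, linked through the methylene C7. C10 is now a ring carbonyl carbon that bears O9 and O4, and the ring double bond joins C2, with its acetoxymethyl group, to C6, with its methyl group and O1.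

Both barriers count from the separated molecules, at B3LYP-D3(BJ)/def2-SVP, with geometries and harmonic frequencies of that level, as ideal gases at 298.15 K and 1 atm each; in this class two molecules meet at the saddle point. The Gibbs free energy of activation is the electronic barrier plus the changes in zero-point energy and thermal enthalpy, plus the entropy term, which is minus the temperature times the change in entropy. A correction of +14.0 kcal/mol leads from 2.7 kcal/mol in electronic energy to 16.7 kcal/mol in free energy. Two molecules become one unit at the saddle point, so free motion turns into vibration: the entropy term alone comes to +12.8 kcal/mol. Over 66 counted reactions of the class: a median of +15.2 kcal/mol, +14.0 kcal/mol to +16.2 kcal/mol for four in five; here it lies at the lower end of that range. Among these reactions a correction of +15.2 kcal/mol brought the electronic barrier to the one in free energy, within a margin of 1.2 kcal/mol, in at least four cases in five. Here: 17.9 kcal/mol by the sum, 16.7 kcal/mol by the calculation: 1.2 kcal/mol apart, inside the margin.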